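Student: Looking at `[CH:2]#[N+:8][S-:7].N#CC[N:9]=[CH2:3]>>N#CC[N:9]1[S:7][N:8]=[CH:2][CH2:3]1`, what happens to the bonds, and how high is the climb?

Tutor: Start with the bonds. Two bonds form, C2-C3 and S7-N9. C3-N9 drops to a single bond. C2-N8 is drawn triple on the left of the arrow and double on the right. Nothing drawn is cut outright, and the product holds a five-membered ring. Partner A is `[CH:2]#[N+:8][S-:7]`, which bears C2, S7 and N8, and partner B is `[CH2:3]=[N:9]CC#N`, which bears C3 and N9. The step drawn here, read from left to right, is a 1,3-dipolar cycloaddition of a nitrile sulfide to an imine. This way round is computed here as a rival to the other one; whether partners of these two kinds take it in an experiment is not said here.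

Now look at the atoms that have to meet. In partner A, N8 carries the positive formal charge and S7 the negative one, and C2 holds one hydrogen. In partner B, C3 is a methylene end, and N9 bears a methylene group that carries the cyano group. That cyano group stays as drawn on both sides of the arrow.

Several questions are open. How far apart are the reacting ends at the saddle point? How far has each new bond come? Which partner gives electrons? What does it cost to bend each partner into shape?

Take the geometry. The saddle point carries a single imaginary frequency of 407i cm-1. The optimised structure there has C2-C3 at 2.08 Å and S7-N9 at 2.65 Å at the transition state. The finished ring has C2-C3 at 1.53 Å at the product end of the path and S7-N9 at 1.76 Å.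

Charges are IAO charges and bond orders are Wiberg bond orders in the IAO basis, at B3LYP-D3(BJ)/def2-SVP. How far along is each new bond? C2-C3 has covered 39% of the way to its product bond order at the transition state, and S7-N9 has covered 28% of the way to its product bond order. In bond orders, the bond order of C2-C3 at the transition state, 0.38, is larger than that of S7-N9, 0.27. The two forming bonds have made 34% of their change in bond order on average at the transition state, and the transition state is early. The two drawn multiple bonds at this point show C2-N8 with a bond order of 2.15 at the transition state and C3-N9 with a bond order of 1.61. The path has a single stage, and the calculation assigns it a synchronicity of 0.85 at the transition state.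

Which way do the electrons go? Partner A has given up 0.11 e of charge at the transition state, and partner B has taken up 0.11 e of charge at the transition state. For the sulfur, the path shows -0.11 e on S7 at the reactant end of the path and then 0.14 e on S7 at the transition state.

Now the energies. Energies are given in electronic energy at PBE0-D3(BJ)/def2-SVP//B3LYP-D3(BJ)/def2-SVP in the gas phase, unless something else is named, and a barrier is counted from the separated molecules. How high is the barrier, and how much does the figure depend on the method? In the calculation, with the saddle point and the minima on both sides kept as optimised at B3LYP-D3(BJ)/def2-SVP, the barrier in electronic energy above the separated molecules in the gas phase comes to 7.6 kcal/mol at B3LYP-D3(BJ)/def2-SVP, 13.2 kcal/mol at M06-2X/6-311+G(d,p), 12.2 kcal/mol at M06-2X/6-31G(d), 13.3 kcal/mol at ωB97M-V/def2-TZVP and 6.6 kcal/mol at PBE0-D3(BJ)/def2-SVP.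

What does it cost to bend each partner into shape, and what comes back from their contact? The 16.7 kcal/mol of electronic energy to distort partner A, the 7.8 kcal/mol of electronic energy to distort partner B and the electronic interaction energy of -16.9 kcal/mol between them add up to the barrier of 7.6 kcal/mol in electronic energy above the separated molecules at B3LYP-D3(BJ)/def2-SVP in the gas phase.

Where does the step end? The calculation arrives at a reaction energy of -40.3 kcal/mol in electronic energy between the separate, relaxed molecules of the two sides at PBE0-D3(BJ)/def2-SVP//B3LYP-D3(BJ)/def2-SVP in the gas phase.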